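Student: How high is the barrier when these two molecules close a ring, and what does the transition state look like?

Tutor: Let us begin where somebody with nothing but the drawings would begin. The forecaster thought on sight of a cycloaddition of a dipole to a triple bond. It reasoned that both new bonds should form in a single transition state. Before we go on with that reasoning, let me fix the names, so that we speak of the same atoms: partner A is `CC[C:8](C)=[N+:7]=[N-:2]`, which bears N2, N7 and C8, and partner B is `[CH:1]#[CH:9]`, which bears C1 and C9. The whole change, with its labels, is `CC[C:8](C)=[N+:7]=[N-:2].[CH:1]#[CH:9]>>CC[C@@:8]1(C)[N:7]=[N:2][CH:9]=[CH:1]1`. As drawn, C8 carries an ethyl and a methyl group and is joined to N7, which is joined to the terminal N2. Two bonds form, C8-C1 and N2-C9, and the product `CC[C@]1(C)C=CN=N1` is a ring of five atoms.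

Now the forecast. The forecaster reasoned that the two alkyl groups on the diazo carbon would make that carbon the nucleophilic end of the dipole. It expected donation from there into the empty orbital of the alkyne to be the leading interaction, and it expected the carbon-carbon bond to be the shorter of the two new bonds at the saddle point. The forecaster argued that the same two alkyl groups would get in the way of the incoming carbon, so that this distance should be stretched somewhat. Both forming bonds should therefore still be long. On the barrier, the forecaster judged the unsubstituted alkyne to be a poor reaction partner, and it thought that the alkyne carbons would have to bend considerably. It assumed that part of the entropy cost would already be paid in the complex, while the tightening of the two fragments would still be to come. On the position of the saddle point, the forecaster pictured a ring not yet closed and an alkyne only partly bent, and its guess was a central transition state.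

Now to what the calculation has. As to the course, the path runs in one stage, and the reacting atoms form a ring of five atoms at the saddle point, which has a single imaginary frequency of 448i cm-1. The geometry comes next. The optimised structure has C8-C1 measuring 2.23 Å at the transition state. On that distance, the forecast of 2.30 Å for C8-C1 came out 0.07 Å too long, which counts as a hit. The other new contact appears with N2-C9 measuring 2.38 Å. The forecast of 2.40 Å for N2-C9 came out 0.02 Å too long, which counts as a hit. For scale, the finished ring has C8-C1 measuring 1.50 Å at the product end of the path and N2-C9 measuring 1.43 Å.

How far have the bonds come? One convention is needed here: by bond order is meant the Wiberg bond order in the IAO basis, by charge the IAO charge, at B3LYP-D3(BJ)/def2-SVP. By that count, C8-C1 stands at 29% of its change in bond order at the transition state, and N2-C9 stands at 21% of its change in bond order. In the calculation, the two forming bonds have made 25% of their change in bond order on average. Where the saddle point lies along the path: the blind forecast that the transition state would be central does not hold: the saddle point is early.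

You may also ask which way the electrons move. Computed at the saddle point, partner A has given up 0.12 e of charge at the transition state. Among the frontier orbitals, the gap from the HOMO of partner B to the LUMO of partner A at B3LYP-D3(BJ)/def2-SVP, 7.0 eV, is larger than the gap from the HOMO of partner A to the LUMO of partner B at B3LYP-D3(BJ)/def2-SVP, 6.3 eV.

What remains is the energy, and it needs its own convention: unless something else is named, an energy here is a free energy (low modes after Grimme, 1 atm) at ωB97M-V/def2-TZVP on geometries from B3LYP-D3(BJ)/def2-SVP in the gas phase, and a barrier is counted from the complex of the two partners. The bending and stretching of the partners has its price, and the electronic distortion energy of partner B at B3LYP-D3(BJ)/def2-SVP in the gas phase, 7.2 kcal/mol, is smaller than that of partner A, 14.4 kcal/mol. Against this cost stands an electronic interaction energy of -12.8 kcal/mol between the two distorted partners at the transition state at B3LYP-D3(BJ)/def2-SVP in the gas phase. Across the whole step the calculation finds a reaction energy in free energy (low modes after Grimme, 1 atm) between the minima at the two ends of the path at ωB97M-V/def2-TZVP//B3LYP-D3(BJ)/def2-SVP in the gas phase that comes to -49.3 kcal/mol. The climb you asked about comes out as a barrier of 16.8 kcal/mol in free energy (low modes after Grimme, 1 atm) above the complex of the two partners at ωB97M-V/def2-TZVP//B3LYP-D3(BJ)/def2-SVP in the gas phase. Here the blind forecast of 22.0 kcal/mol for the barrier in free energy (low modes after Grimme, 1 atm) above the complex of the two partners at ωB97M-V/def2-TZVP//B3LYP-D3(BJ)/def2-SVP in the gas phase came out 5.2 kcal/mol too high.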